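Look at the two structures with me, and begin where the forecaster began. To the forecaster the step was a cycloaddition through a cyclic transition state. It reasoned that only pi bonds would have to give way while the ring closes.

Let me set the names before we go on: partner A is `COC(=O)[C:4](C#N)=[N+:1]=[N-:7]`, which bears N1, C4 and N7, and partner B is `[CH2:8]=[CH:2]C`, which bears C2 and C8. Here is the whole change with its labels: `COC(=O)[C:4](C#N)=[N+:1]=[N-:7].C[CH:2]=[CH2:8]>>COC(=O)[C@:4]1(C#N)[N:1]=[N:7][CH2:8][C@@H:2]1C`. What can you read off the drawing? C4 carries an ester group and a cyano group, and it is joined to N1, which is joined to the terminal N7. On the alkene, C2 carries the methyl group and C8 is the methylene end. C4-C2 forms and N7-C8 forms, so a five-membered ring closes, and the product keeps a double bond between its two nitrogen atoms.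

How did the forecaster get from there to its guesses? The forecaster reasoned that the ester group and the cyano group would pull electron density out of the diazo unit. It mistook C4 for the electrophilic site of the pair, though the electrophilic end of such a diazo compound is the terminal nitrogen, N7. The forecaster thought that the methyl group would push the alkene's pi density toward C8. It reasoned that C4 would therefore meet the less nucleophilic carbon of the alkene in this path. The forecaster expected the carbon-carbon bond to be the tighter of the two contacts, and it expected the nitrogen-carbon contact to stay long. On the barrier, the forecaster argued that the two groups on C4 should ease the reaction, while the regiochemistry and the quaternary centre growing at C4 should cost something. On the position of the saddle point, the forecaster judged that both new bonds would still be long, and it guessed a central transition state.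

Now to the calculation, and geometry comes before energy. What kind of saddle point is it? The reacting atoms form a ring of five atoms, with the ester carbonyl group s-cis to the reacting C4-N1 double bond, and the optimised structure has a single imaginary frequency of 439i cm-1. Along the whole way, the path has a single stage.

How close are the two carbon atoms? The optimised saddle point shows C4-C2 at 2.30 Å at the transition state. The forecast of 2.30 Å for C4-C2 is exactly the calculated value and counts as a hit. For scale, the ring once closed has C4-C2 at 1.55 Å at the product end of the path.

And the nitrogen end? There the saddle point has N7-C8 at 2.05 Å at the transition state. On this second distance, the forecast of 2.55 Å for N7-C8 is 0.50 Å longer than the calculated value. In the finished ring you find N7-C8 at 1.47 Å at the product end of the path.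

Distances are one measure, and bond orders are another. A word on conventions: bond orders are Wiberg bond orders in the IAO basis and charges are IAO charges, at B3LYP-D3(BJ)/def2-SVP. Counted that way, C4-C2 has covered 34% of the way to its product bond order at the transition state, and N7-C8 has covered 43% of the way to its product bond order. You can also ask for a single figure: on average the two forming bonds stand at 39% of their change in bond order. Where on the path does that put the saddle point? The blind forecast that the transition state would be central does not hold: the transition state is early.

What about electrons passing between the two molecules? By the same charges, partner A has taken up 0.10 e of charge at the transition state. The frontier orbitals can be set beside that: the gap from the HOMO of partner B to the LUMO of partner A at B3LYP-D3(BJ)/def2-SVP, 4.1 eV, is smaller than the gap from the HOMO of partner A to the LUMO of partner B at B3LYP-D3(BJ)/def2-SVP, 7.9 eV.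

That leaves the energies, and they need their convention too: what follows is electronic energy at PBE0-D3(BJ)/def2-TZVP on geometries from B3LYP-D3(BJ)/def2-SVP in the gas phase wherever nothing else is named, with each barrier counted from the complex of the two partners. What does it cost to bend each molecule into shape? In the calculation, the electronic distortion energy of partner A at B3LYP-D3(BJ)/def2-SVP in the gas phase, 27.3 kcal/mol, is larger than that of partner B, 9.6 kcal/mol. The full account of that split is this: the 27.3 kcal/mol of electronic energy to distort partner A, the 9.6 kcal/mol of electronic energy to distort partner B and the electronic interaction energy of -21.7 kcal/mol between them add up to the barrier of 15.2 kcal/mol in electronic energy above the separated molecules at B3LYP-D3(BJ)/def2-SVP in the gas phase. How does the ring compare with its starting complex? The two ends of the path are separated by a reaction energy in electronic energy between the minima at the two ends of the path at PBE0-D3(BJ)/def2-TZVP//B3LYP-D3(BJ)/def2-SVP in the gas phase that comes to -23.7 kcal/mol. And how high is the climb itself? The calculation gives a barrier in electronic energy above the complex of the two partners at PBE0-D3(BJ)/def2-TZVP//B3LYP-D3(BJ)/def2-SVP in the gas phase that comes to 21.7 kcal/mol. Set against that figure, the blind forecast of 21.0 kcal/mol for the barrier in electronic energy above the complex of the two partners at PBE0-D3(BJ)/def2-TZVP//B3LYP-D3(BJ)/def2-SVP in the gas phase lies 0.7 kcal/mol under the calculated value and counts as a hit.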